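The bonds to be made and reduced are named by the labels of `Clc1ccc([C:9]#[N+:7][S-:4])cc1.O=C[CH:1]=[CH2:5]>>O=C[C@H:1]1[S:4][N:7]=[C:9](c2ccc(Cl)cc2)[CH2:5]1`: C9-C5 and S4-C1 form, C9-N7 drops from a triple to a double bond, and C5-C1 drops to a single bond. The step drawn here, read from left to right, is a 1,3-dipolar cycloaddition of a nitrile sulfide to an alkene. In the nitrile sulfide, the reacting chain runs C9, N7, S4. C9 carries a para-chlorophenyl group and is triple-bonded to N7; N7 bears a formal positive charge, and S4, the terminal atom, bears a formal negative charge, so the molecule is neutral overall. The nitrogen-sulfur link is drawn as a single bond on both sides of the reaction. The alkene partner is acrolein. Its C1 and C5 are joined by a double bond; C1 carries one hydrogen and the formyl group, while C5 is the methylene end, with two hydrogens. The formyl group and the chlorinated aryl ring appear unchanged in the product. The pairing of the reacting atoms is the one drawn: the carbon end of the nitrile sulfide meets the methylene end of the alkene, and the sulfur end meets the carbon bearing the formyl group. New in the product is a five-membered ring of S4, N7, C9, C5 and C1, in which sulfur and nitrogen are neighbours. The formal charges on N7 and S4 are absent from it, and C1 is now a stereocentre bearing hydrogen, the formyl group, S4 and C5. Barriers from the complex of the two partners, in electronic energy, in the gas phase, on geometries optimised at B3LYP-D3(BJ)/def2-SVP. From the separated molecules this step's barrier at B3LYP-D3(BJ)/def2-SVP reads 0.4 kcal/mol; they first bind to a complex 9.8 kcal/mol below them, and from that complex the barriers here are counted. The depth of the complex is no sharp number here: in a double-zeta basis close partners borrow each other's basis functions, and that lowers both the complex and the transition state by a few kcal/mol against the separated molecules. -0.1 kcal/mol: by so much this step's barrier moves from B3LYP-D3(BJ)/def2-SVP, 10.2 kcal/mol, to B3LYP-D3(BJ)/def2-TZVP, 10.1 kcal/mol. Among the 667 steps of its class computed alike the median move is +0.7 kcal/mol; between +0.1 kcal/mol and +1.1 kcal/mol lie eight of ten: this step lies under the lower end of that span. In eight of ten or more of these steps the class's median, added to the barrier at B3LYP-D3(BJ)/def2-SVP, gave the barrier at B3LYP-D3(BJ)/def2-TZVP to within 0.6 kcal/mol: on a next step of the class computed alike allow for that much. This step's own sum, 10.9 kcal/mol, misses its barrier at B3LYP-D3(BJ)/def2-TZVP by 0.8 kcal/mol: more than the allowance; taken as it is, the barrier at B3LYP-D3(BJ)/def2-SVP misses that at B3LYP-D3(BJ)/def2-TZVP by 0.1 kcal/mol; this step is itself among the 667 steps counted.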